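Which bonds are made and broken in the step `C/[CH:8]=[CH:2]/[CH:6]=[O:4].C[C:7](C)=[CH:9]c1ccco1>>C[C@@H:8]1[CH:2]=[CH:6][O:4][C@@H:9](c2ccco2)[C:7]1(C)C`, and what sits at the atoms that react?

As drawn, from left to right, this step is a hetero-Diels-Alder reaction of a heterodiene with an alkene.

C8-C7 and O4-C9 are the two bonds that form, each joining one molecule to the other. No pair of atoms comes apart outright: C8-C2, C6-O4 and C7-C9, each drawn double on the left, each drops to a single bond, and C2-C6, drawn single on the left, rises to a double bond. The heterodiene `C/[CH:8]=[CH:2]/[CH:6]=[O:4]` is an aldehyde whose reacting chain runs C8, C2, C6, O4; O4 is the aldehyde oxygen, a methyl group stands on C8, and the drawing puts that methyl group trans to C6 across C8-C2. The alkene `C[C:7](C)=[CH:9]c1ccco1` carries two methyl groups on C7 and, on C9, a furan ring joined through the ring carbon next to the furan oxygen. The product `C[C@@H:8]1[CH:2]=[CH:6][O:4][C@@H:9](c2ccco2)[C:7]1(C)C` is one molecule with a ring of six atoms, five carbons and one oxygen, in the sequence C8, C2, C6, O4, C9, C7. C8 and C9 are the two stereocentres drawn in it. At the transition state the reacting atoms form a ring of six atoms, and its shape is exo.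

Throughout this class two molecules become one; energies, geometries and harmonic frequencies alike come from B3LYP-D3(BJ)/def2-SVP, gas phase; both reaction energies are taken between the separate, relaxed molecules of the two sides, the reactant side's energy being taken off the product side's. In electronic energy the reaction energy is -19.7 kcal/mol, with zero-point energy -14.3 kcal/mol: this step's correction comes to +5.4 kcal/mol. Zero-point energy is what vibrations hold even at absolute zero; where two molecules join, part of their translation and rotation turns into new vibrations, which add to the product side's zero-point energy. Over all 22,029 computed steps in which two molecules become one, whatever their class, none larger than 28 non-hydrogen atoms, the median correction is +4.5 kcal/mol, four in five from +3.4 kcal/mol to +5.6 kcal/mol; where no class is known, add 4.5 kcal/mol to the electronic reaction energy and keep a margin of 1.1 kcal/mol. That count is mostly of cycloadditions, though, and a whole class of any kind can lie outside its margin. Counting this class alone, 174 steps give a median correction of +5.3 kcal/mol, four in five between +4.9 kcal/mol and +6.0 kcal/mol; this step's own correction lies inside that range. The finer rule puts the reaction energy with zero-point energy of a further step of the class at its electronic reaction energy plus 5.3 kcal/mol, margin 0.7 kcal/mol (how far that range reaches from its median); it is the correction's spread that the margin measures: how accurate the reaction energy is at this level is another matter. For this step the count of molecules alone leads to -15.2 kcal/mol, the calculation to -14.3 kcal/mol: a gap of 0.9 kcal/mol, inside the count's margin of 1.1 kcal/mol. With the class's median instead, -19.7 kcal/mol plus 5.3 kcal/mol makes -14.4 kcal/mol, 0.1 kcal/mol away from the computed -14.3 kcal/mol, inside the class's margin of 0.7 kcal/mol; the nearer estimate is the class's.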